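What does this step do, and how high is its barrier: `N[CH:3]1[NH:9][CH:4]([NH2:7])CO[CH2:2]1>>[H]/[N:9]=[CH:3]/N.[H]/[N:7]=[CH:4]/CO[CH3:2]`?

Let us start with what is drawn. The reactant is a six-membered ring made of C3, N9, C4, a methylene carbon, an oxygen and C2. C3 carries an amino group and is bonded to N9 and C2. C4 carries the amino group of N7, which holds H7, and C4 is also bonded to N9. C2 is a methylene carbon next to the ring oxygen.

Now compare the two sides of the arrow. C3-C2 breaks, C4-N9 breaks and N7-H7 breaks, while C2-H7 forms. C4-N7 rises to a double bond, and C3-N9 rises to a double bond.

What might one foresee from these structures alone? The forecaster reasoned that the lone pair on N7 would push into C4 as C4-N9 stretched, so that C4-N9 would loosen first. The forecaster expected the hydrogen shift to trail the cleavage of C3-C2. One would expect a path in two stages. The forecaster argued that breaking strong sigma bonds in an endothermic reaction would push the transition state late. It judged that the two amino groups would lower the barrier, and it expected carbon-carbon cleavage and the poor geometry for the hydrogen shift to raise the barrier again.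

Now we can turn to the calculation. Unless something else is named, an energy here is an electronic energy at B3LYP-D3(BJ)/def2-SVP in the gas phase, and a barrier is counted from the minimum at the reactant end of the path. The bond orders are of Wiberg's kind, in the IAO basis.

The bonds to look at on the climb are C3-C2 and C2-H7, with N7-H7 and C4-N9 beside them. At 51% of the stretch of the path in which the bonds change the electronic energy at B3LYP-D3(BJ)/def2-SVP in the gas phase is 74.1 kcal/mol above the minimum at the reactant end of the path, with C2-H7 at 1.72 Å (bond order 0.18), N7-H7 at 1.07 Å (0.72), C4-N9 at 1.71 Å (0.71), C3-C2 at 2.57 Å (0.30). The blind forecast that C4-N9 would loosen first does not hold: at this point C3-C2 is much further broken.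

Where does the transition state lie? The transition state comes at 56% of the stretch of the path in which the bonds change. The blind forecast that the transition state would be late does not hold: judged by how far the bond changes have come, the transition state is central.

How high is that saddle point? The calculation gives a 76.6 kcal/mol barrier in electronic energy above the minimum at the reactant end of the path at B3LYP-D3(BJ)/def2-SVP in the gas phase. Beside it stands an 85.0 kcal/mol barrier in electronic energy above the minimum at the reactant end of the path at ωB97M-V/def2-TZVP//B3LYP-D3(BJ)/def2-SVP in the gas phase. As for the height of the climb, the blind forecast of 52.0 kcal/mol for the barrier in electronic energy above the minimum at the reactant end of the path at B3LYP-D3(BJ)/def2-SVP in the gas phase came out 24.6 kcal/mol too low.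

Do the bonds change together or one after the other? Along the path N7-H7 and C2-H7 change together, and along the path N7-H7 lags behind C3-C2. The blind forecast that the path would run in two stages does not hold: the path has a single stage. Turning to the sequence, the forecast that C4-N9 would change before N7-H7 along the path stays open: the calculation does not settle it.

Further along, the atoms to watch are the former H7 on C2, and N9 beside C4. At 100% of the stretch of the path in which the bonds change the electronic energy at B3LYP-D3(BJ)/def2-SVP in the gas phase is 31.0 kcal/mol above the minimum at the reactant end of the path, with C2-H7 at 1.09 Å (bond order 0.92), N7-H7 at 2.10 Å (0.03), C4-N9 at 2.21 Å (0.15), C3-C2 at 2.90 Å (0.01).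

The point at 100% of that stretch is not the path's end: its energy stands 15.5 kcal/mol above the minimum at the product end of the path. The step has a 15.5 kcal/mol reaction energy in electronic energy between the minima at the two ends of the path at B3LYP-D3(BJ)/def2-SVP in the gas phase.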